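We put the step on the board and read the groups around its reacting atoms: `FC(F)(F)[C:7]([O:1][C@H:3](c1ccc(Br)cc1)[CH:6]=[CH2:4])=[NH:9]>>FC(F)(F)[C:7](=[O:1])[NH:9][CH2:4]/[CH:6]=[CH:3]\c1ccc(Br)cc1`. On the left, C3 carries O1, the bromophenyl ring and a hydrogen. Next to C3 stands C6, joined by a double bond to the methylene end, C4. O1 is bonded to C7, and C7 bears the trifluoromethyl group and a double bond to N9, which has one hydrogen. On the right, N9 sits on C4, O1 is doubly bonded to C7, and the bromophenyl ring is still on C3, now at the end of a double bond to C6.

Reading across, N9-C4 forms and O1-C3 breaks. C7-O1 rises to a double bond and N9-C7 drops to a single bond. C3-C6 rises to a double bond and C6-C4 drops to a single bond. As drawn, from left to right, this step is a [3,3]-sigmatropic rearrangement of an allylic imidate to an amide (the Overman type).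

At the saddle point, the six reacting atoms form a ring, and the calculation finds it a chair. That saddle point and the minima on both sides are optimised at B3LYP-D3(BJ)/def2-SVP, and each other level is a single point on those geometries. How high is this barrier, and how far does the number differ from level to level? What does the dispersion term do here?

Energies are given in electronic energy at B3LYP-D3(BJ)/def2-SVP in the gas phase and a barrier is counted from the reactant at its lowest located minimum, unless something else is named. We start at the geometry's own level and take one term away. At B3LYP-D3(BJ)/def2-SVP, in electronic energy, the D3(BJ) dispersion term lowers the barrier, counted from the reactant at its lowest located minimum, by 4.5 kcal/mol. Next we change the basis set alone. In electronic energy in the gas phase, the change from B3LYP-D3(BJ)/def2-SVP to B3LYP-D3(BJ)/def2-TZVP//B3LYP-D3(BJ)/def2-SVP moves the barrier, counted from the reactant at its lowest located minimum, by 0.9 kcal/mol: the two values count as about the same. Now we write a different name on the board, with its own basis set. In electronic energy in the gas phase, the change from B3LYP-D3(BJ)/def2-SVP to M06-2X/6-31G(d)//B3LYP-D3(BJ)/def2-SVP raises the barrier, counted from the reactant at its lowest located minimum, by 8.4 kcal/mol. The remaining two levels share the basis set of the step before last. In electronic energy in the gas phase, the change from B3LYP-D3(BJ)/def2-SVP to PBE0-D3(BJ)/def2-TZVP//B3LYP-D3(BJ)/def2-SVP raises the barrier, counted from the reactant at its lowest located minimum, by 3.6 kcal/mol. The final level on our board comes next. In electronic energy in the gas phase, the change from B3LYP-D3(BJ)/def2-SVP to ωB97X-D/def2-TZVP//B3LYP-D3(BJ)/def2-SVP raises the barrier, counted from the reactant at its lowest located minimum, by 6.8 kcal/mol.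

With the shifts written down, we turn to the barriers themselves, in the same order of levels. On the geometries optimised at B3LYP-D3(BJ)/def2-SVP, the saddle point's and those of the minima on both sides, the barrier in electronic energy above the reactant at its lowest located minimum in the gas phase comes to 29.3 kcal/mol at B3LYP-D3(BJ)/def2-SVP, 33.8 kcal/mol at B3LYP/def2-SVP, 28.4 kcal/mol at B3LYP-D3(BJ)/def2-TZVP, 37.7 kcal/mol at M06-2X/6-31G(d), 32.9 kcal/mol at PBE0-D3(BJ)/def2-TZVP and 36.1 kcal/mol at ωB97X-D/def2-TZVP.

What about the two ends of the path, the imidate on the left and the amide on the right? For these the calculation gives a reaction energy of -21.5 kcal/mol at B3LYP-D3(BJ)/def2-SVP in the gas phase, in electronic energy, between the reactant and the product, each at its lowest located minimum. Next on the board stands a reaction energy of -22.0 kcal/mol at B3LYP/def2-SVP//B3LYP-D3(BJ)/def2-SVP in the gas phase, in electronic energy, between the reactant and the product, each at its lowest located minimum. Then comes a reaction energy of -19.9 kcal/mol at B3LYP-D3(BJ)/def2-TZVP//B3LYP-D3(BJ)/def2-SVP in the gas phase, in electronic energy, between the reactant and the product, each at its lowest located minimum. We write beneath it a reaction energy of -17.6 kcal/mol at M06-2X/6-31G(d)//B3LYP-D3(BJ)/def2-SVP in the gas phase, in electronic energy, between the reactant and the product, each at its lowest located minimum. The next line holds a reaction energy of -20.9 kcal/mol at PBE0-D3(BJ)/def2-TZVP//B3LYP-D3(BJ)/def2-SVP in the gas phase, in electronic energy, between the reactant and the product, each at its lowest located minimum. The board closes with a reaction energy of -20.2 kcal/mol at ωB97X-D/def2-TZVP//B3LYP-D3(BJ)/def2-SVP in the gas phase, in electronic energy, between the reactant and the product, each at its lowest located minimum.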